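How does an open chain carrying an aldehyde and an alkyne turn into furan in a single step, and which bond moves first?

Good question, so let us start with the drawing itself: `[CH2:4]([C:1]#[CH:8])[CH:7]=[O:9]>>[cH:1]1[cH:8][o:9][cH:7][cH:4]1`. On the left, C4 is a methylene carbon with two neighbours of interest. On one side stands the aldehyde group, where C7 carries one hydrogen and a double bond to O9. On the other side stands the alkyne, with C1 as its inner carbon, which bears no hydrogen, and C8 as its terminal carbon, which bears one. H4 is one of the two hydrogens on C4. On the right, that hydrogen is bonded to C1, and O9 has become a member of the ring. The chain from O9 through C7, C4 and C1 to C8 holds five atoms, so a bond between its two ends closes a ring of five.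

Read the changes off the same drawing. Two bonds form, C1-H4 and O9-C8, and one breaks, C4-H4. So this one step holds two jobs of different kinds: a hydrogen moves from C4 to the neighbouring carbon C1, and a ring closes between O9 and C8.

What would one expect from the structures alone? The forecaster reasoned that the hydrogen shift would be the costly part. It reasoned that H4 would have to pass through a tight three-centre arrangement between C4 and C1. The forecaster argued that this shift would leave C8 carbene-like and electron poor. Only then should the lone pair on O9 fall onto C8 with almost no resistance. From that the forecaster expected C1-H4 to change ahead of O9-C8. The path was expected to run in two stages through one transition state, with the ring closure as the second stage. The forecaster judged that the saddle point would lie around the centre of the reaction coordinate. The forecaster reasoned from the price of a forced hydrogen shift to a figure for the barrier.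

Let us walk along the path as the calculation has it. Energies are given in electronic energy at B3LYP-D3(BJ)/def2-SVP in the gas phase, unless something else is named, and a barrier is counted from the minimum at the reactant end of the path, and bond orders are Wiberg bond orders in the IAO basis. Keep your eye on three bonds: O9-C8 at the two ends of the chain, and C1-H4 and C4-H4 around the migrating hydrogen. At 26% of the stretch of the path in which the bonds change the electronic energy at B3LYP-D3(BJ)/def2-SVP in the gas phase is 42.3 kcal/mol above the minimum at the reactant end of the path, with C1-H4 at 2.15 Å (bond order 0.00), O9-C8 at 1.76 Å (0.43), C4-H4 at 1.11 Å (0.89).

Where does the transition state lie? The transition state lies at 76% of the stretch of the path in which the bonds change. Look at O9 and H4 once more. At 76% of the stretch of the path in which the bonds change the electronic energy at B3LYP-D3(BJ)/def2-SVP in the gas phase is 54.4 kcal/mol above the minimum at the reactant end of the path, with C1-H4 at 1.51 Å (bond order 0.23), O9-C8 at 1.40 Å (1.05), C4-H4 at 1.18 Å (0.62).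

How high is that saddle point? The climb to it comes out as a barrier in electronic energy above the minimum at the reactant end of the path at B3LYP-D3(BJ)/def2-SVP in the gas phase that comes to 54.4 kcal/mol. Right beside it stands a barrier in electronic energy above the minimum at the reactant end of the path at ωB97M-V/def2-TZVP//B3LYP-D3(BJ)/def2-SVP in the gas phase that comes to 54.2 kcal/mol. On the height, the blind forecast of 60.0 kcal/mol for the barrier in electronic energy above the minimum at the reactant end of the path at B3LYP-D3(BJ)/def2-SVP in the gas phase was 5.6 kcal/mol too high. As to where the saddle point sits, the blind forecast that the transition state would be central holds: judged by how far the bond changes have come, the transition state is central.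

Do the bonds change together or one after the other? Begin with the oxygen: O9-C8 is half changed at 34% of the stretch of the path in which the bonds change. The two bonds at H4 have their own marks: C1-H4 is half changed at 85% of that stretch, and C4-H4 is half changed at 83% of that stretch. Along the path C4-H4 lags behind O9-C8. O9-C8 is further along than C1-H4 at the transition state, and O9-C8 is further along than C4-H4 at the transition state. The blind forecast that C1-H4 would change before O9-C8 along the path does not hold: along the path O9-C8 changes before C1-H4. Regarding the shape of the whole path, the forecast that the path would run in two stages does not hold: the path runs in one stage.

One look remains, at the same three bonds past the saddle point. At 100% of the stretch of the path in which the bonds change the electronic energy at B3LYP-D3(BJ)/def2-SVP in the gas phase is 26.9 kcal/mol above the minimum at the reactant end of the path, with C1-H4 at 1.15 Å (bond order 0.84), O9-C8 at 1.36 Å (1.18), C4-H4 at 1.64 Å (0.08). The point at 100% of that stretch is not the path's end: its energy stands 64.5 kcal/mol above the minimum at the product end of the path. Overall, the calculation gives a reaction energy of -37.6 kcal/mol in electronic energy between the minima at the two ends of the path at B3LYP-D3(BJ)/def2-SVP in the gas phase.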